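`[H]/[O+]=[N:7]/[NH:4]/[CH:3]=[CH:1]\[O-:2]`

Let us take a ring closure today, and let us start with the bookkeeping of bonds. Only one bond has to be made as the structures are drawn: N7-O2 forms. Nothing has to be broken outright. The open chain is `[H]/[O+]=[N:7]/[NH:4]/[CH:3]=[CH:1]\[O-:2]`, and the ring it becomes is `O[N:7]1[O:2][CH:1]=[CH:3][NH:4]1`.

Read the chain with me. O2 carries a formal negative charge and is bonded to C1. C1 is doubly bonded to C3, C3 is bonded to N4, and N4 is bonded to N7. N7 in turn is drawn with a double bond to an oxygen that bears a hydrogen and a formal positive charge. How many atoms lie on the way from O2 round to N7? Count them: O2, C1, C3, N4, N7. So joining the two ends closes a ring of five atoms, and these same five atoms make up the ring of the transition state. In the product the formal charges are gone, and the outer oxygen is a hydroxyl group on N7.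

Three questions are open. How long is the gap between N7 and O2 at different places on the way? Where on the path does the transition state lie? And how high is the climb?

Two conventions, then we walk. For the energies, energies are given in electronic energy at B3LYP-D3(BJ)/def2-SVP in the gas phase, unless something else is named, and a barrier is counted from the minimum at the reactant end of the path. For the bonding, the bond orders are of Wiberg's kind, in the IAO basis and the charges are IAO charges.

Now follow the path from the chain end, and keep your eye on the two chain ends, the charged O2 and the nitrogen N7. The calculation finds that 25% into the stretch of the path in which the bonds change, the electronic energy at B3LYP-D3(BJ)/def2-SVP in the gas phase stands at 17.1 kcal/mol above the minimum at the reactant end of the path; N7-O2 is 2.22 Å long (bond order 0.20).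

What do you look at next? Stay with the same pair of atoms and ask where the count of their bond reaches its midpoint. According to the calculation, N7-O2 is half changed at 62% of the stretch of the path in which the bonds change.

And where is the top of the hill? The calculation says that the transition state lies at 75% of that stretch. How does that place it on the scale of bond changes? Here judged by how far the bond changes have come, the transition state is late.

Does the path pause anywhere, with a second hump to cross? The calculation finds that the path runs in one stage.

How high is the top, then? The path's own level gives a barrier of 26.2 kcal/mol in electronic energy above the minimum at the reactant end of the path at B3LYP-D3(BJ)/def2-SVP in the gas phase. A second energy on the same geometries gives a barrier of 19.0 kcal/mol in electronic energy above the minimum at the reactant end of the path at ωB97M-V/def2-TZVP//B3LYP-D3(BJ)/def2-SVP in the gas phase.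

One place is left to visit, the end of the stretch, past the top. Look once again at N7 and O2, now neighbours in the ring, and read their distance beside the energy. The calculation finds that 100% into the stretch of the path in which the bonds change, the electronic energy at B3LYP-D3(BJ)/def2-SVP in the gas phase stands at 24.5 kcal/mol above the minimum at the reactant end of the path; N7-O2 is 1.53 Å long (bond order 0.85).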